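Start with what sits on the reacting atoms, as you can read it off the reaction itself: `C/[N:2]=[C:3](\c1cccnc1)[O:7][c:6]1ccccc1>>C[N:2]([C:3](c1cccnc1)=[O:7])[c:6]1ccccc1`. The step drawn here, read from left to right, is a Chapman rearrangement.

Take the reactant piece by piece. What does N2 carry? A methyl group, and a double bond to C3. And C3? Besides that double bond it holds two groups: a pyridine ring and O7. The pyridine ring is joined to C3 through a ring carbon, with one further carbon between that point and the ring nitrogen. That ring nitrogen has no part in any of the bonds that change. O7 is a bridging oxygen, singly bonded to C3 on one side and to C6 on the other. And what is C6? A carbon of an unsubstituted phenyl ring, six atoms, all of them carbon. The reactant is therefore an imidate, and the atoms that matter here form a chain of four: C6, O7, C3, N2.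

Reactant and product are isomers. No atom is gained or lost, no hydrogen changes place, and neither side carries a formal charge.

Which bonds change? Four, all among those same four atoms. C6-O7 breaks. C6-N2 forms. O7-C3 rises to a double bond. C3-N2 drops to a single bond. Does a ring open or close in the drawn molecules? None does: the pyridine ring and the phenyl ring stand intact on both sides.

What is new in the product? It is a tertiary amide, with a carbonyl group at C3, and N2 now bears the methyl group, C3 and C6 on three single bonds.

In this class one molecule passes through the saddle point; level, geometries and harmonic frequencies: B3LYP-D3(BJ)/def2-SVP; an ideal gas, 298.15 K, 1 atm; barriers count from the reactant at its lowest located minimum. The Gibbs free energy of activation is the electronic barrier plus the changes in zero-point energy and thermal enthalpy, plus the entropy term, which is minus the temperature times the change in entropy. The barrier goes from 40.0 kcal/mol in electronic energy to 39.2 kcal/mol in free energy: by -0.8 kcal/mol. Over 127 counted reactions of the class: a median of -1.0 kcal/mol, -1.7 kcal/mol to -0.5 kcal/mol for four in five; here it lies inside that range. Taking 1.0 kcal/mol off the electronic barrier of each of these reactions gave the one in free energy to within 0.7 kcal/mol in at least four cases in five: the margin to keep. What the median correction gives here, 39.0 kcal/mol, misses the computed 39.2 kcal/mol by 0.2 kcal/mol: inside the margin.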